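The bonds to be made and broken can be read from the drawing: `N#Cc1cccc([C:2]#[N+:7][N-:8][C:3](c2ccccc2)=[O:9])c1>>N#Cc1cccc(-[c:2]2[n:7][n:8][c:3](-c3ccccc3)[o:9]2)c1`. The step drawn here, read from left to right, is a ring closure of an N-acyl nitrile imine to a 1,3,4-oxadiazole.

One bond has to be made, C2-O9, and no pair of atoms bonded on the left has to come apart outright. Left and right hold the same atoms, with one molecule on each side. The molecule on the left is an open chain running from C2 through N7 and N8 to C3, with O9 as the carbonyl oxygen on C3. C2 is triply bonded to N7. N7 carries a formal plus charge and N8 a formal minus charge. The molecule on the right is a neutral five-membered ring made of C2, N7, N8, C3 and O9, and the new bond C2-O9 closes it. In one ordinary drawing of that ring with alternating bonds, C2-N7 drops from a triple to a double bond, N8-C3 rises to a double bond, and C3-O9 drops to a single bond. The formal charges on N7 and N8 are gone on the right. O9 starts with a bond to one carbon and ends with bonds to two, C3 and C2. At C2 sits a phenyl ring with a cyano group in the meta position. At C3 sits a phenyl ring with no substituent.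

Everything here is at B3LYP-D3(BJ)/def2-SVP in the gas phase, the geometries and harmonic frequencies too; both reaction energies are differences between the reactant and the product, each at its lowest located minimum, product side less reactant side; the class is one in which one molecule becomes another; free energies are for ideal gases at 298.15 K, each species at 1 atm. The correction of this step is +3.6 kcal/mol: its reaction energy is -33.6 kcal/mol in electronic energy and -30.0 kcal/mol in free energy. Of this correction +0.8 kcal/mol is zero-point energy and thermal enthalpy and +2.8 kcal/mol the entropy term. Leaving the class aside and counting all 14,077 computed steps in which one molecule becomes another, none larger than 26 non-hydrogen atoms, the correction has a median of 0.0 kcal/mol, and four in five lie between -1.7 kcal/mol and +2.8 kcal/mol; for a step whose class is not counted, that gives: the electronic reaction energy as it stands, margin 2.8 kcal/mol. The 134 steps counted for this class have their median correction at +3.7 kcal/mol, and four in five of the corrections lie between +3.3 kcal/mol and +4.4 kcal/mol; this step lies inside that range. The finer rule puts the reaction energy in free energy of a further step of the class at its electronic reaction energy plus 3.7 kcal/mol, margin 0.7 kcal/mol, as far as that range reaches from the median; both margins are on the correction between the two kinds of energy, neither on the level's own error. Here the rule by the count of molecules leaves -33.6 kcal/mol as it stands, and the calculation gives -30.0 kcal/mol: a gap of 3.6 kcal/mol, outside that rule's margin of 2.8 kcal/mol. The class's rule yields -33.6 kcal/mol plus 3.7 kcal/mol, that is -29.9 kcal/mol, and leaves 0.1 kcal/mol to the computed -30.0 kcal/mol: inside the class's margin of 0.7 kcal/mol; the nearer estimate is the class's. On the same geometries the more reliable ωB97M-V/def2-TZVP gives this step an electronic reaction energy of -42.7 kcal/mol.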